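`CC(C)(C)[C:8]1=[CH:9][CH2:2][CH2:3]1>>CC(C)(C)[C:8]([CH:9]=[CH2:2])=[CH2:3]`

`C[Si](C)(C)[C:8]1=[CH:9][CH2:2][CH2:3]1>>C[Si](C)(C)[C:8]([CH:9]=[CH2:2])=[CH2:3]`

Read from left to right, both reactions drawn here are of one class: each is an electrocyclic ring opening of a cyclobutene.

What stays the same in both reactions is the four-membered carbon ring: C8 and C9 are joined by a double bond, and C2 and C3 are two methylene carbons joined to each other, with C2 on C9 and C3 on C8. In the tert-butyl member and in the trimethylsilyl member alike, the C2-C3 bond breaks and the ring opens. C9-C8 drops to a single bond, C2-C9 rises to a double bond, and C8-C3 rises to a double bond. The one group that is changed sits on C8: a tert-butyl group, attached through carbon, in the tert-butyl member, and a trimethylsilyl group, attached through silicon, in the trimethylsilyl member. C8 is itself a reacting atom, bonded directly to C3, one end of the breaking bond. Each product is an open-chain diene, with the group on C8, an inner carbon of the chain.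

A gap is called only where it is larger than 1.0 kcal/mol; the geometries come from the gas phase for both media; every barrier below is an electronic energy at B3LYP-D3(BJ)/def2-SVP; both members' barriers are counted from the reactant at its lowest located minimum.

In the gas phase the calculation gives 36.9 kcal/mol for the tert-butyl member and 35.5 kcal/mol for the trimethylsilyl member: the two lie 1.4 kcal/mol apart, and the trimethylsilyl member has the lower barrier.

The barriers in a conductor-like polarizable continuum model of acetonitrile are 36.7 kcal/mol for the tert-butyl member and 35.2 kcal/mol for the trimethylsilyl member, a gap of 1.5 kcal/mol with the trimethylsilyl member as the lower.

The change from the gas phase to the conductor-like model of acetonitrile moves the tert-butyl member's barrier by -0.2 kcal/mol and the trimethylsilyl member's by -0.3 kcal/mol; the gap between the two, counted as the trimethylsilyl member's barrier less the tert-butyl member's, changes from -1.4 kcal/mol to -1.5 kcal/mol, by 0.1 kcal/mol.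

Taking the counted pairs of the class together, 177 pairs of 120 reactions, 0.2 kcal/mol is the median size of a barrier's move and 0.2 kcal/mol that of a gap's; eight of ten gaps move by 0.4 kcal/mol or less; counted over the 110 pairs whose gap is called in the gas phase: the same order in the conductor-like model of acetonitrile in 108, the other order in none, too close to call in 2; this pair is one of those counted.

Where a further pair of the class comes in, the estimate of the gap in the conductor-like model of acetonitrile is the gap in the gas phase, to within 0.4 kcal/mol in eight cases of ten; a single barrier moves no further here than a gap: 0.2 kcal/mol in the median against 0.2 kcal/mol; how true the continuum model is lies outside these numbers.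

This pair's own move of the gap, 0.1 kcal/mol, lies within the 0.4 kcal/mol of eight in ten; the order of the two holds, with the trimethylsilyl member the lower in the gas phase as in the conductor-like model of acetonitrile.

How often such an estimate holds was counted on some computed cases of the class; for further cases it may hold less often.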